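In `C[N+:5]([CH-:2][C:1](Oc1ccccc1)=[CH2:7])=[CH2:3]>>C[N:5]1[CH:2]=[C:1](Oc2ccccc2)[CH2:7][CH2:3]1`, a methyl group sits on N5, and a phenoxy group sits on C1, joined to it through its oxygen. The reactant is an open chain that runs C3, N5, C2, C1, C7, with an unsubstituted methylene carbon at each end. N5 carries a formal positive charge and is doubly bonded to C3 and singly bonded to C2. C2 bears one hydrogen and a formal negative charge, and it lies between N5 and C1. C1 is doubly bonded to C7. The two ends of the chain meet: C3-C7 forms as a new carbon-carbon single bond. In the same step, N5-C3 drops to a single bond, C1-C7 drops to a single bond and C2-C1 rises to a double bond, and the formal charges on N5 and C2 disappear. The product is uncharged and contains a new ring of five atoms, one nitrogen and four carbons. Of the reacting atoms, C3 now bears N5, C7 and two hydrogens, and C7 bears C1, C3 and two hydrogens.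

We have computed 49 reactions of this reaction's class ourselves and counted them into a card (a summary in numbers, counted over reactions of one class); as drawn, each of them is a 1,5-electrocyclisation of a C-vinyl azomethine ylide; all of them start from an N-methyl azomethine ylide with a CH2 end and a 1-substituted vinyl group on its other carbon, or an azomethine ylide with a CH2 end and a prop-1-en-2-yl group on its other carbon and a carbon group on nitrogen. The setting: electronic energy, ωB97M-V/def2-TZVP//B3LYP-D3(BJ)/def2-SVP, the gas phase; a barrier is measured from the minimum at the reactant end of the path. The card's barriers: median 8.8 kcal/mol; eight in ten from 7.5 kcal/mol to 10.5 kcal/mol. With each member left out in turn, the median of the others misses its barrier by 1.0 kcal/mol on the mean and comes within two kcal/mol for 88% of them. The estimate for this reaction is 8.8 kcal/mol: the median of the members beside it. This reaction's barrier from the calculation itself is 11.4 kcal/mol. That lies over the upper end of the span of the card's middle eight tenths. Estimate and calculation lie 2.6 kcal/mol apart, the estimate too low; on the mean the card errs by 1.0 kcal/mol, so this miss is the larger. At the saddle point, the card has C3-C7 between 2.43 Å and 2.54 Å in eight of ten reactions and estimates 2.50 Å; calculated: 2.40 Å.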